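The forecaster saw one drawn step, `COC[N:5]=[N+:6]=[N-:9].C1COC([C:8]#[CH:2])O1>>COC[n:5]1[n:6][n:9][cH:2][c:8]1C1OCCO1`, and asked what it would cost to join the two molecules. The step drawn here, read from left to right, is a 1,3-dipolar cycloaddition of an azide to an alkyne. Partner A is `COC[N:5]=[N+:6]=[N-:9]`, which bears N5, N6 and N9, and partner B is `[CH:2]#[C:8]C1OCCO1`, which bears C2 and C8. The drawing settles a few things at once. N5 carries the methoxymethyl group, C8 carries the dioxolane ring, and C2 is the bare end of the alkyne. Two bonds form, N5-C8 and N9-C2, and the product holds a five-membered ring of N5, N6, N9, C2 and C8.

What would the barrier have to pay for? The forecaster reasoned that the cost would lie in bending the linear azide and the linear alkyne and in losing the delocalization of the azide. The forecaster judged that the methoxymethyl group would leave the azide behaving like a generic alkyl azide. The forecaster reasoned that the dioxolane ring would withdraw weakly through its two oxygens and could not conjugate, so the alkyne should be close to an unactivated one. With no strong electronic push, the barrier should sit in the range of thermal azide-alkyne reactions.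

And the forming contacts? The forecaster expected them to be close to each other in length. The forecaster reasoned that the methoxymethyl group and the dioxolane ring would meet at the N5-C8 end, which should leave that contact the longer, while N9-C2 should be further along. The forecaster judged the transition state central because the forming bonds should still be far from their final lengths while the reactants should already be bent.

The first thing to pin down is where the reacting atoms stand at the saddle point. The optimised structure has an N5-C8 distance of 2.20 Å at the transition state. The forecast of 2.28 Å for N5-C8 came out 0.08 Å too long, which counts as a hit. The other contact comes at an N9-C2 distance of 2.18 Å. The forecast of 2.15 Å for N9-C2 came out 0.03 Å too short, which counts as a hit. How do the two compare? N5-C8 at the transition state, 2.20 Å, and N9-C2, 2.18 Å, are about the same. A yardstick is needed for these distances, and the finished ring supplies it with an N5-C8 distance of 1.37 Å at the product end of the path and an N9-C2 distance of 1.36 Å.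

A distance leaves open how much bonding is present, so the next thing to ask for is bond orders. Charges are IAO charges and bond orders are Wiberg bond orders in the IAO basis, at B3LYP-D3(BJ)/def2-SVP. The computed saddle point carries a bond order of 0.26 for N5-C8 at the transition state and a bond order of 0.30 for N9-C2. The bond order of N5-C8 at the transition state, 0.26, and that of N9-C2, 0.30, are about the same. Inside the two partners the same structure shows a bond order of 1.46 for N5-N6 at the transition state, a bond order of 2.14 for N6-N9 and a bond order of 2.55 for C8-C2. Does the path pass through any intermediate stage on its way? Along the path the bonds change in one stage. How much of the road to the product lies behind the saddle point? N5-C8 has covered 21% of the way to its product bond order at the transition state, and N9-C2 has covered 22% of the way to its product bond order. N9-C2 and N5-C8 are about equally far along at the transition state. On average the two forming bonds stand at 22% of their change in bond order at the transition state. The blind forecast that the transition state would be central does not hold: the saddle point is early.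

One question on the frontier orbitals remains: which pairing of the two partners lies closer in energy? The gap from the HOMO of partner B to the LUMO of partner A at B3LYP-D3(BJ)/def2-SVP, 6.5 eV, is smaller than the gap from the HOMO of partner A to the LUMO of partner B at B3LYP-D3(BJ)/def2-SVP, 7.9 eV.

Only now do the energies come in, and a sceptic asks first what they mean: unless the sentence names something else, read every energy as enthalpy at ωB97M-V/def2-TZVP on geometries from B3LYP-D3(BJ)/def2-SVP in the gas phase and every barrier as measured from the complex of the two partners. What does the whole step come to? The calculation arrives at a reaction energy that comes to -68.0 kcal/mol in enthalpy between the minima at the two ends of the path at ωB97M-V/def2-TZVP//B3LYP-D3(BJ)/def2-SVP in the gas phase. The last question is how high the saddle point stands. The computed answer is a barrier of 20.7 kcal/mol in enthalpy above the complex of the two partners at ωB97M-V/def2-TZVP//B3LYP-D3(BJ)/def2-SVP in the gas phase. The blind forecast of 22.0 kcal/mol for the barrier in enthalpy above the complex of the two partners at ωB97M-V/def2-TZVP//B3LYP-D3(BJ)/def2-SVP in the gas phase came out 1.3 kcal/mol too high, which counts as a hit.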